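`C/C(O)=[C:5](/O)[CH:9](N)[C-:1]=[NH2+:3]`

A hydroxy group sits on C5 and an amino group on its neighbour C9 in the reaction `C/C(O)=[C:5](/O)[CH:9](N)[C-:1]=[NH2+:3]>>C/C(O)=[C:5](O)\[C:1]([NH2:3])=[CH:9]/N`. What changes in this step is this: a carbon-carbon bond forms, a carbon-carbon bond breaks, a carbon-carbon single bond becomes a double bond and a carbon-nitrogen double bond becomes a single bond; the class of this step holds steps that start from one molecule, taken from a public data set and computed anew, that share one pattern of such changes with it. In the steps of one class the same bonds change and the same ones share an atom; the members have at most 9 non-hydrogen atoms. The reactant is an open chain of five carbons that ends at C1, whose two neighbours are C9 and N3. C1 carries a formal negative charge and no hydrogen; N3, joined to it by a double bond, carries a formal positive charge and two hydrogens. C9 bears one hydrogen besides its amino group and links C1 to C5. C5 is one end of a carbon-carbon double bond, and the other end of that bond bears a second hydroxy group and a methyl group. In the step C5 exchanges its partner: the C5-C9 bond breaks and the C5-C1 bond forms. C1-C9 rises to a double bond, and C1-N3 drops to a single bond. At the saddle point C1, C5 and C9 form a ring of three atoms, and N3 lies outside it. The product is a neutral diene: the new C5-C1 bond links two carbon-carbon double bonds, C1 now bears N3 as an amino group, and C9, doubly bonded to C1, bears its own amino group and one hydrogen. One level throughout, B3LYP-D3(BJ)/def2-SVP, gas phase, geometries and harmonic frequencies included; in this class one molecule passes through the saddle point; each barrier is taken from the minimum at the reactant end of the path. Vibrations keep half a quantum each even at absolute zero: the zero-point energy; its change on the way to the saddle point goes into the barrier. -1.3 kcal/mol: that is the correction of this step, whose barrier is 16.6 kcal/mol in electronic energy and 15.3 kcal/mol with zero-point energy. 114 of this class's steps give a median correction of -1.7 kcal/mol; their middle four fifths span -2.2 kcal/mol to -1.3 kcal/mol; the step told here lies at the upper end of that range. An estimate for a further step of the class: its electronic barrier with 1.7 kcal/mol taken off, give or take 0.5 kcal/mol; at least four counted steps in five bear that out. Applied here the rule yields 14.9 kcal/mol, the calculation 15.3 kcal/mol; that leaves 0.4 kcal/mol, which is inside the margin.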